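A: The forecaster could see the structures, the bonds that change, the level and the medium. It could see no computed number. The step in front of it was `CO[C:8](=O)[C@@:3]1(C)[CH:2]=[CH:4][C:9]([N+](=O)[O-])=[CH:1]1>>CO[C:8](=O)[C@@H:2]1[C:3](C)=[CH:1][C:9]([N+](=O)[O-])=[CH:4]1`.

B: What does the drawing hold?

A: A five-membered ring of C3, C2, C4, C9 and C1. C3 is quaternary: it bears the methyl group and, through the carbonyl carbon C8, the ester group. A nitro group stands on C9. C8-C3 breaks and the new bond C8-C2 forms. The ester group then stands on C2. C3-C1 and C4-C9 rise to double bonds, while C2-C4 and C9-C1 drop to single bonds. The step drawn here, read from left to right, is a [1,5]-sigmatropic shift of an acyl group around a cyclopentadiene ring.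

B: How did the forecaster picture the passage of the ester group?

A: The forecaster pictured a bridged and roughly symmetric transition state, with the carbonyl carbon above the ring edge between C3 and C2. It reasoned that both partial bonds would be long. It expected C8-C3 to come out a little shorter than C8-C2.

B: What moved it off exact symmetry?

A: The forecaster argued that the product would gain a more substituted diene and shed the quaternary centre, which should make the step exothermic. That should pull the structure slightly toward the reactant side, and the forecaster still concluded that the position would be central.

B: And the height of the climb?

A: The forecaster thought that a carbonyl group should migrate readily by taking density from the ring. It expected the nitro group on C9 to keep the step accessible by loosening the partial bonds.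

B: Start with the bond that breaks.

A: The calculation starts from C8-C3 at 1.54 Å at the reactant end of the path. The optimised saddle point has C8-C3 at 1.90 Å at the transition state. The forecast of 2.05 Å for C8-C3 came out 0.15 Å too long, which counts as a hit.

B: And the bond that forms?

A: Take C8-C2 at 1.53 Å at the product end of the path as the reference. The saddle point has C8-C2 at 1.89 Å at the transition state. The forecast of 2.15 Å for C8-C2 came out 0.26 Å too long. C8-C2 at the transition state, 1.89 Å, and C8-C3, 1.90 Å, are about the same.

B: How far have the bonds come at that point?

A: By bond order is meant the Wiberg bond order in the IAO basis, by charge the IAO charge, at B3LYP-D3(BJ)/def2-SVP. The saddle point has C8-C3 with a bond order of 0.42 at the transition state and C8-C2 with a bond order of 0.43. Around the ring it has C3-C1 with a bond order of 1.33 and C4-C9 with a bond order of 1.37. The same structure also has C2-C4 with a bond order of 1.37 and C9-C1 with a bond order of 1.40. C8-C3 stands at 54% of its change in bond order, and C8-C2 stands at 45% of its change in bond order. The two forming and breaking bonds have made 49% of their change in bond order on average. The blind forecast that the transition state would be central holds: this is a central transition state. Along the path the bonds change in one stage.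

B: Now the climb. What does a continuum medium do to it?

A: Energies are given in free energy (low modes after Grimme, 1 atm) at ωB97M-V/def2-TZVP//B3LYP-D3(BJ)/def2-SVP in the gas phase, unless something else is named, and a barrier is counted from the reactant at its lowest located minimum. Going from the gas phase to the SMD (solvation model based on density) continuum model of acetonitrile at B3LYP-D3(BJ)/def2-SVP, in electronic energy, moves the barrier, counted from the reactant at its lowest located minimum, by 0.2 kcal/mol, which counts as about the same. Going from the gas phase to the SMD (solvation model based on density) continuum model of toluene at B3LYP-D3(BJ)/def2-SVP, in electronic energy, moves the barrier, counted from the reactant at its lowest located minimum, by 0.0 kcal/mol, which counts as about the same.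

B: And the barrier across the levels?

A: Keeping the structures of the saddle point and of the minima on both sides as B3LYP-D3(BJ)/def2-SVP gave them, the barrier in free energy (low modes after Grimme, 1 atm) above the reactant at its lowest located minimum in the gas phase is 26.1 kcal/mol at B3LYP-D3(BJ)/def2-SVP, 26.0 kcal/mol at B3LYP/6-31G(d), 26.0 kcal/mol at M06-2X/6-31G(d), 28.5 kcal/mol at ωB97X-D/6-311+G(d,p) and 28.4 kcal/mol at ωB97M-V/def2-TZVP. The blind forecast of 24.0 kcal/mol for the barrier in free energy (low modes after Grimme, 1 atm) above the reactant at its lowest located minimum at ωB97M-V/def2-TZVP//B3LYP-D3(BJ)/def2-SVP in the gas phase came out 4.4 kcal/mol too low.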